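Look first at what is drawn, before any energy comes in. In `[O-:2][N+:7]#[C:3]c1ccccc1Cl` the carbon C3 carries a benzene ring, with a chlorine on the ring carbon adjacent to the point of attachment, and C3 is joined through N7 to O2. You also see the formal charges: plus on N7, minus on O2. In `C[C:4]1=[CH:5]C1` the double bond C4-C5 lies inside a three-membered ring, and the two ends differ: C4 carries a methyl group, C5 a hydrogen.

What can these two molecules do? The ends of the chain C3, N7, O2 can each bond to one end of that double bond, and the reacting atoms then form a ring of five atoms. Which end goes where? That is your fork. On the methyl-bearing carbon at oxygen path, C3-C5 forms and O2-C4 forms, giving `C[C@@:4]12C[C@@H:5]1[C:3](c1ccccc1Cl)=[N:7][O:2]2`. On the methyl-bearing carbon at carbon path, C3-C4 forms and O2-C5 forms, giving `C[C@@:4]12C[C@@H:5]1[O:2][N:7]=[C:3]2c1ccccc1Cl`. The same atoms react on both paths, and in both products C4-C5 drops to a single bond and C3-N7 drops from a triple to a double bond.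

What would a forecaster expect from these drawings alone? The forecaster reasoned that the methyl group would push electron density into the double bond and would leave the larger share of the reactive orbital on C5. The forecaster thought that C3 would be the electrophilic end of the chain and O2 the nucleophilic end. It reasoned that matching these ends would put C3 on C5 and O2 on C4. The forecaster argued that the aryl group on C3 should also approach the hydrogen-bearing C5 in preference to the methyl-bearing C4. The forecaster expected that the methyl-bearing carbon at oxygen path would have the lower barrier. The forecaster judged that the reactive three-membered ring would compress the difference between the two paths.

What follows is electronic energy at ωB97M-V/def2-TZVP on geometries from B3LYP-D3(BJ)/def2-SVP in the gas phase wherever nothing else is named, with each barrier counted from the separated molecules. The blind forecast that the methyl-bearing carbon at oxygen path would have the lower barrier holds: the barrier in electronic energy above the separated molecules at ωB97M-V/def2-TZVP//B3LYP-D3(BJ)/def2-SVP in the gas phase on the methyl-bearing carbon at oxygen path, 10.0 kcal/mol, is lower than that on the methyl-bearing carbon at carbon path, 11.6 kcal/mol. On the size of the separation, the blind forecast of 2.0 kcal/mol for the gap by which the methyl-bearing carbon at oxygen path would lie below the other, both barriers taken in electronic energy above the separated molecules at ωB97M-V/def2-TZVP//B3LYP-D3(BJ)/def2-SVP in the gas phase, came out 0.4 kcal/mol too large, which counts as a hit.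

So how does the comparison stand? The methyl-bearing carbon at oxygen path is favoured over the methyl-bearing carbon at carbon path, of the paths computed, and the barrier in electronic energy above the separated molecules at ωB97M-V/def2-TZVP//B3LYP-D3(BJ)/def2-SVP in the gas phase of the methyl-bearing carbon at carbon path lies 1.6 kcal/mol above that of the methyl-bearing carbon at oxygen path.

What do the two transition states look like? The bond orders are of Wiberg's kind, in the IAO basis and the charges are IAO charges, at B3LYP-D3(BJ)/def2-SVP. The transition state is early in both paths. Start with the common ground: the two paths are about the same in the mean share of their change in bond order that the two forming bonds have made, the charge on C3 and the charge on O2, all at the transition state.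

Now turn to what differs. How evenly do the two new bonds grow on each path? The synchronicity at the transition state of the methyl-bearing carbon at oxygen path, 0.83, is smaller than that at the transition state of the methyl-bearing carbon at carbon path, 0.95. For the pair of forming bonds in the second structure, C3-C4 and O2-C5 are about equally far along at the transition state of the methyl-bearing carbon at carbon path.

Next, look at the two carbons of the former double bond. The calculation has C5 with a charge of -0.20 e at the transition state of the methyl-bearing carbon at oxygen path, beside C4 with a charge of 0.06 e. The rival structure holds C4 with a charge of -0.01 e at the transition state of the methyl-bearing carbon at carbon path, beside C5 with a charge of -0.12 e.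

And what about the two products, measured against the starting molecules? The reaction energy in electronic energy between the separate, relaxed molecules of the two sides at ωB97M-V/def2-TZVP//B3LYP-D3(BJ)/def2-SVP in the gas phase on the methyl-bearing carbon at carbon path, -72.8 kcal/mol, is higher than that on the methyl-bearing carbon at oxygen path, -74.5 kcal/mol.

One more comparison comes from the method that supplied the geometries: the barrier in electronic energy above the separated molecules at B3LYP-D3(BJ)/def2-SVP in the gas phase on the methyl-bearing carbon at carbon path, 7.5 kcal/mol, is higher than that on the methyl-bearing carbon at oxygen path, 6.1 kcal/mol.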